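How high is the barrier of this step, and how far does that number differ from one level of theory to the next?

Let us take it slowly and look at the drawing: `CO[C:9]([CH:4]=[CH2:2])=[CH2:3].N#Cc1cccc([CH:8]=[O:1])c1>>CO[C:9]1=[CH:4][CH2:2][C@@H:8](c2cccc(C#N)c2)[O:1][CH2:3]1`. In the first molecule, C9 carries the methoxy group and stands between two double-bonded neighbours: C3, a methylene end, and C4, which leads on to C2, the other methylene end. In the second molecule, C8 is the aldehyde carbon, double-bonded to O1 and attached to a ring that carries a cyano group in the meta position. Two bonds form, C2-C8 and C3-O1. C4-C9 rises to a double bond, and C2-C4, C9-C3 and C8-O1 each drop to a single bond. The product holds a ring of six atoms: C9, C4, C2, C8, O1 and C3.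

As drawn, from left to right, this step is a hetero-Diels-Alder reaction of a diene with a heterodienophile.

The saddle point, which is endo with the reacting atoms in a ring of six atoms, and the minima on both sides were optimised at B3LYP-D3(BJ)/def2-SVP. Every other level here is a single point on those structures. So there are two things to ask: how high is the barrier at each level, and how far does each level lie from the one that supplied the geometry?

We need a convention before any energy: unless the sentence names something else, read every energy as electronic energy at B3LYP-D3(BJ)/def2-SVP in the gas phase and every barrier as measured from the separated molecules. For the geometry's own level, the calculation finds a barrier of 22.9 kcal/mol at B3LYP-D3(BJ)/def2-SVP in the gas phase, in electronic energy, above the separated molecules. We begin the single points with B3LYP-D3(BJ)/def2-TZVP, which gives a barrier of 26.6 kcal/mol at B3LYP-D3(BJ)/def2-TZVP//B3LYP-D3(BJ)/def2-SVP in the gas phase, in electronic energy, above the separated molecules. Next, PBE0-D3(BJ)/def2-SVP comes out with a barrier of 20.6 kcal/mol at PBE0-D3(BJ)/def2-SVP//B3LYP-D3(BJ)/def2-SVP in the gas phase, in electronic energy, above the separated molecules. Then ωB97X-D/def2-SVP yields a barrier of 26.4 kcal/mol at ωB97X-D/def2-SVP//B3LYP-D3(BJ)/def2-SVP in the gas phase, in electronic energy, above the separated molecules.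

Now the other end of the step: what does each level say about the product against the starting molecules? The geometry's own level has a -23.9 kcal/mol reaction energy at B3LYP-D3(BJ)/def2-SVP in the gas phase, in electronic energy, between the separate, relaxed molecules of the two sides. The first single point brings a -17.5 kcal/mol reaction energy at B3LYP-D3(BJ)/def2-TZVP//B3LYP-D3(BJ)/def2-SVP in the gas phase, in electronic energy, between the separate, relaxed molecules of the two sides. The second brings a -32.9 kcal/mol reaction energy at PBE0-D3(BJ)/def2-SVP//B3LYP-D3(BJ)/def2-SVP in the gas phase, in electronic energy, between the separate, relaxed molecules of the two sides. The third brings a -30.1 kcal/mol reaction energy at ωB97X-D/def2-SVP//B3LYP-D3(BJ)/def2-SVP in the gas phase, in electronic energy, between the separate, relaxed molecules of the two sides.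

That leaves your second question, the size and direction of each shift in the barrier, taken in the same order. Set against B3LYP-D3(BJ)/def2-SVP, B3LYP-D3(BJ)/def2-TZVP//B3LYP-D3(BJ)/def2-SVP raises the barrier, counted from the separated molecules, by 3.7 kcal/mol; both barriers are in electronic energy in the gas phase. Set against B3LYP-D3(BJ)/def2-SVP, PBE0-D3(BJ)/def2-SVP//B3LYP-D3(BJ)/def2-SVP lowers the barrier, counted from the separated molecules, by 2.3 kcal/mol; both barriers are in electronic energy in the gas phase. Set against B3LYP-D3(BJ)/def2-SVP, ωB97X-D/def2-SVP//B3LYP-D3(BJ)/def2-SVP raises the barrier, counted from the separated molecules, by 3.5 kcal/mol; both barriers are in electronic energy in the gas phase. Outside that comparison, ωB97M-V/def2-TZVP, which benchmarks usually find more accurate, gives this step a barrier of 28.8 kcal/mol and a reaction energy of -25.3 kcal/mol on the same geometries.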